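`C/[N:4]=[C:7](c1ccncc1)/[CH:2]=[C:8](/C)[O:1][C:5](C)=O`

Bond to make: N4-C5. Bond to break: O1-C5. The reaction as drawn: `C/[N:4]=[C:7](c1ccncc1)/[CH:2]=[C:8](/C)[O:1][C:5](C)=O>>C[N:4](/[C:7](c1ccncc1)=[CH:2]\[C:8](C)=[O:1])[C:5](C)=O`. As drawn, from left to right, this step is a 1,5-shift of an acyl group from oxygen to nitrogen.

The reactant is one neutral molecule. N4 is an imine nitrogen: it carries a methyl group and is double-bonded to C7. C7 carries a pyridine ring, joined through the ring carbon opposite the ring nitrogen, and has a single bond to C2. C2 bears one hydrogen and is double-bonded to C8. C8 carries a methyl group and O1, so this end of the molecule is an enol ester. O1 is the ester oxygen, bonded to C8 on one side and to C5 on the other. C5 is the acetyl carbon, with a methyl group and its own carbonyl oxygen; that oxygen stays unlabelled in the drawing. N4 and O1 are the two ends of the chain N4, C7, C2, C8, O1.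

The bonds along that chain change as well. N4-C7 drops to a single bond. C7-C2 rises to a double bond. C2-C8 drops to a single bond. C8-O1 rises to a double bond. None of the bonds to the pyridine ring changes.

New in the neutral product: N4 is now an amide nitrogen bearing the acetyl group, and C8 is a ketone carbon with O1 as its carbonyl oxygen. C7 and C2 now share the carbon-carbon double bond.

Gas phase, electronic energies, barriers from the reactant at its lowest located minimum; the geometries come from B3LYP-D3(BJ)/def2-SVP. The barrier of this step: 9.0 kcal/mol at B3LYP-D3(BJ)/def2-SVP; 10.1 kcal/mol at B3LYP-D3(BJ)/def2-TZVP; the move, +1.1 kcal/mol. For that change the class's median is +1.9 kcal/mol over 96 steps computed alike; eight of ten lie between +0.8 kcal/mol and +2.5 kcal/mol; this step lies inside that span. Add the class's median to a barrier at B3LYP-D3(BJ)/def2-SVP: in eight of ten or more of these steps the sum lay within 1.1 kcal/mol of the barrier at B3LYP-D3(BJ)/def2-TZVP; on a next step of the class allow for as much. This step's own sum, 10.9 kcal/mol, misses its barrier at B3LYP-D3(BJ)/def2-TZVP by 0.8 kcal/mol: within the allowance; taken as it is, the barrier at B3LYP-D3(BJ)/def2-SVP misses that at B3LYP-D3(BJ)/def2-TZVP by 1.1 kcal/mol; this step is itself among the 96 steps counted.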